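I read the drawings before anything else. The aldehyde is `N#Cc1cccc(C=O)c1`, and its ring carries a cyano group, further off from the reacting atoms. The hydrogen member brings the diene `C=CC=C`. The methylthio member brings the diene `C=C/C=C/SC`.

I write out both reactions with labels: `[CH2:3]=[CH:4][CH:7]=[CH2:5].N#Cc1cccc([CH:9]=[O:2])c1>>N#Cc1cccc([C@H:9]2[CH2:3][CH:4]=[CH:7][CH2:5][O:2]2)c1` and `CS/[CH:5]=[CH:7]/[CH:4]=[CH2:3].N#Cc1cccc([CH:9]=[O:2])c1>>CS[C@H:5]1[CH:7]=[CH:4][CH2:3][C@@H:9](c2cccc(C#N)c2)[O:2]1`. Two bonds form, C3-C9 and C5-O2, and a ring of six atoms closes. C9-O2, C3-C4 and C5-C7 each drop to a single bond. C4-C7 rises to a double bond. C3 is a plain methylene end in both dienes. C5 is the other end, and that is where the two members part. The methylthio group sits directly on C5, an atom that gains a bond, and the hydrogen member has hydrogen in its place. That is the whole change. The aldehyde stays the same.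

Now the reasoning that one could do from the structures alone. The forecaster reasoned that the cyano group would pull electron density out of the carbonyl. It reasoned that the diene would then act as the donor. The forecaster expected anything that raises electron density at the diene termini to lower the barrier. The forecaster pictured C3 attacking C9 first, with positive character then gathering at C5. The sulfur lone pair should stabilise that character directly. The methylthio group should also raise the filled frontier orbital of the diene. The forecaster expected the lower barrier for the methylthio member, and it guessed the size of the gap too.

Unless something else is named, barriers are counted from the separated molecules and given in electronic energy, in the gas phase, at ωB97M-V/def2-TZVP//B3LYP-D3(BJ)/def2-SVP. I start with the direction: the blind forecast that the methylthio member would have the lower barrier holds: the barrier in electronic energy above the separated molecules at ωB97M-V/def2-TZVP//B3LYP-D3(BJ)/def2-SVP in the gas phase for the hydrogen member, 24.3 kcal/mol, is higher than that for the methylthio member, 18.2 kcal/mol. Now I want the gap itself. In the calculation, the barrier in electronic energy above the separated molecules at ωB97M-V/def2-TZVP//B3LYP-D3(BJ)/def2-SVP in the gas phase of the methylthio member lies 6.1 kcal/mol below that of the hydrogen member. The blind forecast of 4.0 kcal/mol for the gap by which the methylthio member would lie below the other, both barriers taken in electronic energy above the separated molecules at ωB97M-V/def2-TZVP//B3LYP-D3(BJ)/def2-SVP in the gas phase, came out 2.1 kcal/mol too small.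

I move on to the two transition states, one bond at a time. Bond orders are Wiberg bond orders in the IAO basis, at B3LYP-D3(BJ)/def2-SVP. The group stands on C5. So I ask about C5-O2 now. The share of its change in bond order that C5-O2 has made at the transition state of the hydrogen member, 41%, is larger than that at the transition state of the methylthio member, 27%. Next I go to the plain end of the diene, and to C3-C9. The share of its change in bond order that C3-C9 has made at the transition state of the methylthio member, 55%, is larger than that at the transition state of the hydrogen member, 44%. I set the two bonds of each member against each other. C3-C9 and C5-O2 are about equally far along at the transition state of the hydrogen member, and at the transition state of the methylthio member, C5-O2 is less advanced than C3-C9.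

How evenly do the two bonds move? The synchronicity at the transition state of the hydrogen member, 0.96, is larger than that at the transition state of the methylthio member, 0.67. I take both bonds as one figure for each member. The mean share of their change in bond order that the two forming bonds have made at the transition state of the hydrogen member, 43%, and that at the transition state of the methylthio member, 41%, are about the same. I place each saddle point on its path: the transition state is central in both members.

Where does the step end? The reaction energy in electronic energy between the separate, relaxed molecules of the two sides at ωB97M-V/def2-TZVP//B3LYP-D3(BJ)/def2-SVP in the gas phase for the hydrogen member, -25.6 kcal/mol, and that for the methylthio member, -24.8 kcal/mol, are about the same. I look at one more pair of barriers: the barrier in electronic energy above the separated molecules at B3LYP-D3(BJ)/def2-SVP in the gas phase for the methylthio member, 13.5 kcal/mol, is lower than that for the hydrogen member, 19.2 kcal/mol.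

Does the barrier go along with the progress of C5-O2 in this pair?

In this pair the lower barrier in electronic energy above the separated molecules at ωB97M-V/def2-TZVP//B3LYP-D3(BJ)/def2-SVP in the gas phase goes with the smaller share of its change in bond order that C5-O2 has made at the transition state.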